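`C[C:8]#[N+:1][S-:4].CC(C)N(C)[C:2]#[N:7]`

The bonds we have to make are C8-N7 and S4-C2, in this reaction: `C[C:8]#[N+:1][S-:4].CC(C)N(C)[C:2]#[N:7]>>CC(C)N(C)[c:2]1[s:4][n:1][c:8](C)[n:7]1`. The drawing marks no bond as broken outright, so our attention goes to what joins what on each side.

Take the left partner, `C[C:8]#[N+:1][S-:4]`. C8 carries a methyl group and shares a triple bond with N1, and N1 is bonded to S4. N1 bears the formal positive charge and S4 the formal negative one. The other partner, `CC(C)N(C)[C:2]#[N:7]`, has a triple bond between C2 and N7, and C2 bears an amine nitrogen with a methyl group and an isopropyl group on it.

The right-hand side, `C[c:8]1[n:1][s:4][c:2](N(C)C(C)C)[n:7]1`, is a five-membered ring. Walking round it on the board, we meet C2, S4, N1, C8 and N7, then C2 again. The methyl group stays on C8 and the amine nitrogen stays on C2, both outside the ring. The formal charges of the left partner are gone from the drawing on the right. Each new bond joins one end of the left partner to one end of the triple bond in the right partner: C8 meets N7, and S4 meets C2. C8-N1 and N7-C2, triple as drawn on the left, both stand inside the ring on the right.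

As drawn, from left to right, this step is a 1,3-dipolar cycloaddition of a nitrile sulfide to a nitrile.

We want to walk the path from the two partners to the ring, taking each question as we reach it. Two conventions go on the board beforehand. What follows is electronic energy at B3LYP-D3(BJ)/def2-SVP in the gas phase wherever nothing else is named, with each barrier counted from the complex of the two partners. Alongside that, the bond orders are of Wiberg's kind, in the IAO basis.

Where does the transition state lie? The transition state lies at 24% of the stretch of the path in which the bonds change. Our eyes go to the pairs C8 with N7 and S4 with C2: 24% into the stretch of the path in which the bonds change, the electronic energy at B3LYP-D3(BJ)/def2-SVP in the gas phase stands at 14.7 kcal/mol above the complex of the two partners; C8-N7 is 2.07 Å long (bond order 0.27), S4-C2 is 2.81 Å long (0.19).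

How high is the barrier? The calculation gives a barrier in electronic energy above the complex of the two partners at B3LYP-D3(BJ)/def2-SVP in the gas phase that comes to 14.7 kcal/mol. Beside it stands a barrier in electronic energy above the complex of the two partners at ωB97M-V/def2-TZVP//B3LYP-D3(BJ)/def2-SVP in the gas phase that comes to 16.1 kcal/mol.

How far have the bond changes come at the transition state? Judged by how far the bond changes have come at the transition state, 20% on average (under 40% early, over 60% late), the transition state is early; the per cent of the stretch says where it lies on the way, which is another measure. The path runs in one stage.

Next we stay with the same four atoms, C8, N7, S4 and C2: 51% into the stretch of the path in which the bonds change, the electronic energy at B3LYP-D3(BJ)/def2-SVP in the gas phase stands at 1.1 kcal/mol below the complex of the two partners; C8-N7 is 1.61 Å long (bond order 0.85), S4-C2 is 2.55 Å long (0.50).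

The point at 51% of that stretch is not the path's end: its energy stands 46.9 kcal/mol above the minimum at the product end of the path. The step as a whole carries a reaction energy in electronic energy between the minima at the two ends of the path at B3LYP-D3(BJ)/def2-SVP in the gas phase that comes to -48.0 kcal/mol.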